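Groups as drawn in `CCOC(=O)[C:1]1=[CH:7][CH:6]=[CH:4][C@@:2]1(C)[CH:8]=O>>CCOC(=O)[C@:1]1([CH:8]=O)[CH:7]=[CH:6][CH:4]=[C:2]1C`: C2 carries a methyl group and the formyl carbon C8, and its ring neighbour C1 carries the ethyl ester group. The step drawn here, read from left to right, is a [1,5]-sigmatropic shift of an acyl group around a cyclopentadiene ring.

The left-hand ring has five carbons: C1, C7, C6, C4 and C2. Its double bonds are C1-C7 and C6-C4, joined through the single bond C7-C6, so the diene runs from C1 to C4, and C2 closes the ring between those two ends. C2 is the one saturated ring carbon. Its four neighbours are all carbons: C1, C4, the methyl carbon and C8, and it is the stereocentre of the reactant. C7, C6 and C4 each carry one hydrogen. C1 carries none, and its substituent is the ester carbon. C8 carries one hydrogen and a doubly bonded oxygen, and its one link to the ring runs to C2. The methyl group stays on C2 and the ester group stays on C1 across the arrow, and the ethyl chain and both ester oxygens are untouched.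

Across the arrow, the formyl group changes ring atom, from C2 to the neighbouring C1: C8-C2 breaks and C8-C1 forms. In the ring, C1-C7 drops to a single bond, C7-C6 rises to a double bond, C6-C4 drops to a single bond, and C2-C4 rises to a double bond. The product's diene has C7-C6 and C2-C4 as its double bonds. C1 is now the saturated stereocentre, bearing the ester and formyl groups, and C2 is a doubly bonded ring carbon whose substituent is the methyl group.

Counted from the reactant at its lowest located minimum; in this class one molecule passes through the saddle point; all at B3LYP-D3(BJ)/def2-SVP in the gas phase, the geometries and harmonic frequencies too. Added here is the change in zero-point energy, the energy that a molecule's vibrations keep even at absolute zero. 22.8 kcal/mol in electronic energy, 21.5 kcal/mol with zero-point energy: a correction of -1.3 kcal/mol. In the 145 reactions counted for this class the median correction is -1.0 kcal/mol, four in five from -1.5 kcal/mol to -0.8 kcal/mol. Among these reactions a correction of -1.0 kcal/mol brought the electronic barrier to the one with zero-point energy, within a margin of 0.5 kcal/mol, in at least four cases in five. For this reaction the median correction gives 21.8 kcal/mol, the computed barrier 21.5 kcal/mol: a gap of 0.3 kcal/mol, inside the margin.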